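I look first at what sits on the reacting atoms, and the drawing gives it plainly: `[CH2:4]=[O+:2][O-:6].FC(F)(F)C(F)(F)[CH:3]=[CH2:5]>>FC(F)(F)C(F)(F)[C@@H:3]1[O:6][O:2][CH2:4][CH2:5]1`. As drawn, from left to right, this step is a 1,3-dipolar cycloaddition of a carbonyl oxide to an alkene. The left side holds two molecules. The carbonyl oxide `[CH2:4]=[O+:2][O-:6]` is a chain of three heavy atoms: C4 is a bare methylene end with two hydrogens and no other group, O2 in the middle has a formal positive charge, and the terminal O6 has a formal negative charge. The alkene `FC(F)(F)C(F)(F)[CH:3]=[CH2:5]` has a pentafluoroethyl group and one hydrogen on C3, and C5 is a methylene end. That pentafluoroethyl group is the one substituent on either partner; its carbon next to C3 has two fluorine atoms and its outer carbon has three. The right side holds one molecule, `FC(F)(F)C(F)(F)[C@@H:3]1[O:6][O:2][CH2:4][CH2:5]1`. It is a five-membered ring with two oxygen atoms side by side. Two bonds form. C4-C5 is a new bond between the methylene end of the carbonyl oxide and the methylene end of the alkene. O6-C3 is a new bond between the negatively charged oxygen and the carbon with the pentafluoroethyl group. No bond drawn on the left is missing outright on the right. C4-O2 drops to a single bond, and C5-C3 drops to a single bond. The formal charges on O2 and O6 are gone on the product side, where C3 is drawn as a stereocentre. Both reaction energies are differences between the separate, relaxed molecules of the two sides, product side less reactant side; geometries, harmonic frequencies and energies are all computed at B3LYP-D3(BJ)/def2-SVP in the gas phase; the class is one in which two molecules become one. The correction of this step is +5.3 kcal/mol: its reaction energy is -68.6 kcal/mol in electronic energy and -63.3 kcal/mol with zero-point energy. Zero-point energy is what vibrations hold even at absolute zero; one molecule made from two has more vibrations than the two had together. For the 22,029 computed steps of whatever class in which two molecules become one, the largest with 28 non-hydrogen atoms, the corrections centre on a median of +4.5 kcal/mol, with four in five between +3.4 kcal/mol and +5.6 kcal/mol; a step of an unknown class can go by this: add 4.5 kcal/mol to its electronic reaction energy, give or take 1.1 kcal/mol. That count is mostly of cycloadditions, though, and a whole class of any kind can lie outside its margin. Within the class, over 241 counted steps, the correction has its median at +5.1 kcal/mol; +4.5 kcal/mol to +5.5 kcal/mol holds four of five; this step lies inside that range. For a further step of the class: add 5.1 kcal/mol to its electronic reaction energy to obtain the one with zero-point energy; margin 0.6 kcal/mol, that range's farthest reach from its median; the two margins come from how far the corrections scatter; the error of the level itself is in neither. Here the rule by the count of molecules yields -64.1 kcal/mol and the calculation -63.3 kcal/mol: a gap of 0.8 kcal/mol, inside that rule's margin of 1.1 kcal/mol. With the class known, -68.6 kcal/mol plus 5.1 kcal/mol comes to -63.5 kcal/mol, which leaves 0.2 kcal/mol to the computed -63.3 kcal/mol, inside the class's margin of 0.6 kcal/mol; the nearer estimate is the class's.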